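`C/[N:4]=[C:3](\C)[C:2](C)=[C:6]=O`

Which bonds between N4, C6, C2 and C3 have to be made and broken in `C/[N:4]=[C:3](\C)[C:2](C)=[C:6]=O>>C[N:4]1[C:6](=O)[C:2](C)=[C:3]1C`, and what barrier does the calculation give for this step? The steps classed with this one are steps that start from one molecule, taken from a public data set and computed anew; they share one pattern of bonds with it: a carbon-nitrogen bond forms, a carbon-carbon single bond becomes a double bond, a carbon-carbon double bond becomes a single bond and a carbon-nitrogen double bond becomes a single bond. For the class it counts which bonds change and which of them share an atom, nothing else in the molecule; no member has more than 9 non-hydrogen atoms. The reactant is one open chain of four reacting atoms, running N4, C3, C2, C6. N4 is an imine nitrogen: it carries a methyl group and is double-bonded to C3. C3 carries a second methyl group and is joined by a single bond to C2. C2 carries a third methyl group and is double-bonded to C6, and C6 is double-bonded to oxygen, which makes C2, C6 and that oxygen a ketene. N4 and C6 are the two ends of the chain. N4-C6 forms, joining the imine nitrogen to the carbonyl carbon of the ketene. No bond breaks outright, and the other three bonds change order: C2-C6 drops to a single bond, C3-N4 drops to a single bond and C3-C2 rises to a double bond. The product is a four-membered lactam: N4 is now an amide nitrogen bearing its methyl group, C6 is the carbonyl carbon, and C2 and C3, each with its methyl group, are the two carbons of the ring's double bond. The two barriers are taken from the minimum at the reactant end of the path; one level serves throughout, B3LYP-D3(BJ)/def2-SVP in the gas phase, for geometries and harmonic frequencies too; in this class one molecule passes through the saddle point. No vibration is ever at rest; what all of them keep at absolute zero is the zero-point energy, and its change enters the barrier. -0.9 kcal/mol: that is the correction of this step, whose barrier is 11.4 kcal/mol in electronic energy and 10.5 kcal/mol with zero-point energy. 212 steps counted for the class: a median correction of -1.3 kcal/mol, four in five between -2.0 kcal/mol and -0.8 kcal/mol; this step's correction lies inside that range. On a further step of the class take 1.3 kcal/mol off the electronic barrier and keep a margin of 0.7 kcal/mol: that held in at least four of five counted steps. Checked on this step itself: 10.1 kcal/mol from the rule, 10.5 kcal/mol from the calculation, a distance of 0.4 kcal/mol, inside the margin.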